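`C=[CH:9][O:8][CH2:6][NH2:5]`

Notes to self on a pair that differs only at N5. Read the drawn structures before anything else. The hydrogen member is `C=[CH:9][O:8][CH2:6][NH2:5]`: a vinyl group on O8, then the methylene C6, then N5 with two hydrogens. The diaminomethyl member is `C=[CH:9][O:8][CH2:6][NH:5]C(N)N`: same skeleton, but one hydrogen on N5 is replaced by a carbon that carries two amino groups. So the change sits directly on a reacting atom. N5 is the atom that gives up one bond and takes on another.

The bookkeeping is the same for both. N5-C9 forms. C9-O8 breaks. C6-N5 breaks. C6-O8 rises to a double bond, which gives formaldehyde next to an enamine. The reacting atoms N5, C6, O8 and C9 form a ring of four atoms at the transition state. For the hydrogen member the whole step reads `C=[CH:9][O:8][CH2:6][NH2:5]>>[O:8]=[CH2:6].C=[CH:9][NH2:5]`.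

What would one guess from the structures alone? The forecaster reasoned that N5 would carry some positive charge at the saddle point, and that a carbon substituent should support this charge better than a hydrogen. It reasoned that the pendant amino groups could reach O8 and stabilise negative charge building up there. Against this, the forecaster thought that the same amino groups would pull electron density from N5 and could tighten the reactant as well. The forecaster judged that the stabilisation at the saddle point would outweigh the rest, so it expected the diaminomethyl member to have the lower barrier, by a small gap.

A convention for everything below: energies are given in electronic energy at B3LYP-D3/TZVP in the gas phase, unless something else is named, and a barrier is counted from the reactant as the data set optimised it on its own. The energies are the RGD1 data set's own, at B3LYP-D3/TZVP; the set assigned each saddle point to its reaction with a trained classifier and reports no path followed from any of them at a DFT level; bond orders and charges are ours, at B3LYP-D3(BJ)/def2-SVP on the data set's geometries. On which member sits where, the blind forecast that the diaminomethyl member would have the lower barrier does not hold: the barrier in electronic energy at B3LYP-D3/TZVP in the gas phase (above the reactant as the data set optimised it on its own) for the diaminomethyl member, 59.3 kcal/mol, is higher than that for the hydrogen member, 58.1 kcal/mol. For the size of the difference: the blind forecast of 2.0 kcal/mol for the gap by which the diaminomethyl member would lie below the other, both barriers taken in electronic energy at B3LYP-D3/TZVP in the gas phase (above the reactant as the data set optimised it on its own), came out 3.2 kcal/mol too large. Stated directly from one member to the other, the barrier in electronic energy at B3LYP-D3/TZVP in the gas phase (above the reactant as the data set optimised it on its own) of the diaminomethyl member lies 1.2 kcal/mol above that of the hydrogen member.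

Now the two saddle points, bond by bond. A definition to keep in mind: by bond order is meant the Wiberg bond order in the IAO basis, at B3LYP-D3(BJ)/def2-SVP on the data set's geometries. The substituent sits on N5. The bonds to ask about are therefore those of N5 itself, N5-C9 and C6-N5. In the calculation, N5-C9 is further along than C6-N5 at the transition state of the hydrogen member, and at the transition state of the diaminomethyl member, N5-C9 is further along than C6-N5. Next, C9-O8 set against C6-N5: C9-O8 is further along than C6-N5 at the transition state of the hydrogen member, and at the transition state of the diaminomethyl member, C6-N5 is less advanced than C9-O8. As to position, the transition state is early in both members. Side by side, the two members are about the same in the mean share of their change in bond order that the three forming and breaking bonds have made, the share of its change in bond order that N5-C9 has made, the share of its change in bond order that C9-O8 has made, the share of its change in bond order that C6-N5 has made and the synchronicity, all at the transition state.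

What remains is the product side, where the enamine keeps the group on N5. Computed for the two: the reaction energy in electronic energy at B3LYP-D3/TZVP in the gas phase (between the molecules of the two sides, each as the data set optimised it on its own) for the diaminomethyl member, 16.2 kcal/mol, is higher than that for the hydrogen member, 8.6 kcal/mol.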